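`COC(=O)[C@:5]12[C@@H](C)[C@H](C=O)[C@H:6]([CH:7]=[N:9]1)[N:3]=[N:1]2`

I start with what the drawing shows. C5 is a quaternary carbon. It carries the ester group, and it is bonded to N1, to N9 and to the carbon with the methyl group. C6 bears one hydrogen. It is bonded to N3, to C7 and to the carbon with the aldehyde group. N1 and N3 share a double bond, and so do C7 and N9. So C5 and C6 are the two bridgeheads, and three bridges of two atoms each link them.

I write the step down: `COC(=O)[C@:5]12[C@@H](C)[C@H](C=O)[C@H:6]([CH:7]=[N:9]1)[N:3]=[N:1]2>>COC(=O)[C:5]1=[N:9][CH:7]=[CH:6][C@@H](C=O)[C@@H]1C.[N:3]#[N:1]`. As drawn, from left to right, this step is a retro-Diels-Alder loss of dinitrogen from the bicyclic adduct of an azine and an alkene.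

Now I go through the bonds. C5-N1 breaks. N3-C6 breaks. N1 and N3 leave as dinitrogen. C5-N9 rises to a double bond. C6-C7 rises to a double bond. C7-N9 drops to a single bond. A six-membered ring remains, and it still carries the ester, methyl and aldehyde groups.

How high should the barrier be? The forecaster reasoned that two bonds would have to stretch in one motion. It expected the ester group at C5 to accept electron density as C5-N1 lengthened. It thought N9 could shift its lone pair toward C5, which is probably mistaken, as that pair lies in the imine plane and is poorly aligned with C5-N1. It reasoned that the C6 end would be aza-allylic to the existing C7-N9 double bond. The forecaster judged that the bicyclic framework would release the azo bridge easily.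

And the energy of the whole step? The forecaster expected a large driving force from the stability of dinitrogen. It reasoned that the ester group would end up in conjugation in the organic product. It reasoned that two weak carbon-nitrogen single bonds would be traded for a third nitrogen-nitrogen bond and two new pi bonds. The forecaster concluded that the step should run steeply downhill.

I turn to the calculation. Unless something else is named, an energy here is an electronic energy at ωB97M-V/def2-TZVP on geometries from B3LYP-D3(BJ)/def2-SVP in the gas phase and a barrier is counted from the reactant at its lowest located minimum. For this saddle point I get a barrier of 11.1 kcal/mol at ωB97M-V/def2-TZVP//B3LYP-D3(BJ)/def2-SVP in the gas phase, in electronic energy, above the reactant at its lowest located minimum. The blind forecast of 24.0 kcal/mol for the barrier in electronic energy above the reactant at its lowest located minimum at ωB97M-V/def2-TZVP//B3LYP-D3(BJ)/def2-SVP in the gas phase came out 12.9 kcal/mol too high.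

Now the starting point of the count. The path begins at a minimum of its own. From there the calculation has a barrier of 9.7 kcal/mol at ωB97M-V/def2-TZVP//B3LYP-D3(BJ)/def2-SVP in the gas phase, in electronic energy, above the minimum at the reactant end of the path.

I move on to the level of theory. Keeping the structures of the saddle point and of the minima on both sides as B3LYP-D3(BJ)/def2-SVP gave them, the barrier in electronic energy above the reactant at its lowest located minimum in the gas phase is 7.0 kcal/mol at B3LYP-D3(BJ)/def2-SVP, 10.1 kcal/mol at M06-2X/6-311+G(d,p), 10.4 kcal/mol at M06-2X/6-31G(d), 11.9 kcal/mol at ωB97X-D/def2-SVP and 11.1 kcal/mol at ωB97M-V/def2-TZVP. I take the shifts one at a time. Set against B3LYP-D3(BJ)/def2-SVP, M06-2X/6-311+G(d,p)//B3LYP-D3(BJ)/def2-SVP raises the barrier, counted from the reactant at its lowest located minimum, by 3.1 kcal/mol; both barriers are in electronic energy in the gas phase. Next, set against B3LYP-D3(BJ)/def2-SVP, M06-2X/6-31G(d)//B3LYP-D3(BJ)/def2-SVP raises the barrier, counted from the reactant at its lowest located minimum, by 3.4 kcal/mol; both barriers are in electronic energy in the gas phase. And then, set against B3LYP-D3(BJ)/def2-SVP, ωB97X-D/def2-SVP//B3LYP-D3(BJ)/def2-SVP raises the barrier, counted from the reactant at its lowest located minimum, by 4.9 kcal/mol; both barriers are in electronic energy in the gas phase.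

Where does the step lead? The step has a reaction energy of -36.8 kcal/mol at ωB97M-V/def2-TZVP//B3LYP-D3(BJ)/def2-SVP in the gas phase, in electronic energy, between the minima at the two ends of the path. I also note a reaction energy of -36.2 kcal/mol at ωB97M-V/def2-TZVP//B3LYP-D3(BJ)/def2-SVP in the gas phase, in electronic energy, between the separate, relaxed molecules of the two sides. I add a reaction energy of -35.4 kcal/mol at B3LYP-D3(BJ)/def2-SVP in the gas phase, in electronic energy, between the minima at the two ends of the path. The blind forecast of -45.0 kcal/mol for the reaction energy in electronic energy between the separate, relaxed molecules of the two sides at ωB97M-V/def2-TZVP//B3LYP-D3(BJ)/def2-SVP in the gas phase came out 8.8 kcal/mol too low.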